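`FC(F)(F)[C:4]1=[C:1](C(F)(F)F)[C@@:2]2(c3ccco3)O[C@@H:7]1[CH:5]=[CH:9]2>>FC(F)(F)[c:4]1[c:1](C(F)(F)F)[c:2](-c2ccco2)o[cH:7]1.[CH:9]#[CH:5]`

`FC(F)[C@@:2]12O[C@@H:7]([CH:5]=[CH:9]1)[C:4](C(F)(F)F)=[C:1]2C(F)(F)F>>FC(F)[c:2]1o[cH:7][c:4](C(F)(F)F)[c:1]1C(F)(F)F.[CH:9]#[CH:5]`

One class holds both reactions shown: taken from left to right as drawn, either one is a retro-Diels-Alder loss of an alkyne from a 7-oxanorbornadiene to a furan.

Same in both reactions: the left-hand side is one bicyclic molecule, a six-membered carbon ring C2, C1, C4, C7, C5, C9 spanned by an oxygen bridge between C2 and C7. C1 and C4 each carry a trifluoromethyl group, and C7, C5 and C9 each carry a hydrogen. The right-hand side is two molecules: a furan whose ring runs oxygen, C2, C1, C4, C7, and acetylene, made of C5 and C9.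

The bond changes are identical for both members, noted once here. Two single bonds are gone: C2-C9 and C7-C5. No atoms are newly joined: the right-hand side has no bond between atoms that are unbonded on the left. In the furan drawn with localised bonds, C2-C1 and C4-C7 rise to double bonds and C1-C4 drops to a single bond. C5-C9 rises to a triple bond.

The one changed group stands on C2. The 2-furyl member has a 2-furyl group there, attached through the carbon next to that ring's oxygen; the difluoromethyl member has a difluoromethyl group. On the left-hand side the group sits directly on an atom whose bonds change: C2 is one end of C2-C9 and of C2-C1, and C7 lies across the oxygen bridge from it. On the right-hand side the group is still on C2, now a furan ring carbon beside the ring oxygen. The acetylene carries no part of the group.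

Neither the kind of energy nor the medium changes: each number is an electronic reaction energy in the gas phase; lower means more negative or less positive, and a lower member is named only where the two differ by more than 1.0 kcal/mol; the four numbers rest on the structures optimised at B3LYP-D3(BJ)/def2-SVP; either member's reaction energy is a difference between the separate, relaxed molecules of the two sides: right-hand side less left-hand side.

Taken at B3LYP/def2-SVP, the reaction energy is 4.1 kcal/mol in the 2-furyl member's case and 11.5 kcal/mol in the difluoromethyl member's: a difference of 7.4 kcal/mol, and the 2-furyl member lies lower.

The 2-furyl member's reaction energy at B3LYP-D3(BJ)/def2-SVP amounts to 11.1 kcal/mol, the difluoromethyl member's to 18.1 kcal/mol; the two differ by 7.0 kcal/mol, with the 2-furyl member the lower.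

The difference, the difluoromethyl member's reaction energy less the 2-furyl member's, is itself a reaction energy: that of a formal exchange, the difluoromethyl member's reaction run forwards and the 2-furyl member's run backwards.

As the level changes, the 2-furyl member's reaction energy shifts by +7.0 kcal/mol, the difluoromethyl member's by +6.6 kcal/mol; the difference between the two changes by 0.4 kcal/mol, from +7.4 kcal/mol to +7.0 kcal/mol.

In this class, where 202 pairs of 157 reactions are counted, a pair's difference changes by a median of 0.3 kcal/mol, against 7.0 kcal/mol for a reaction energy alone, both as sizes; in eight pairs out of ten the change is 0.9 kcal/mol or less; 103 pairs can be ranked at B3LYP/def2-SVP, and at B3LYP-D3(BJ)/def2-SVP the ranking is unchanged in 98, reversed in none and lost, as too close, in 5; this pair was itself counted.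

In the case of one more pair from this class, carry the difference at B3LYP/def2-SVP over unchanged; eight times out of ten the difference at B3LYP-D3(BJ)/def2-SVP lies within 0.9 kcal/mol of that; of the 103 ranked pairs the ranking survives in 98; for a single reaction energy the median shift is 7.0 kcal/mol, two times the difference's 0.3 kcal/mol or more; the counts compare one setting with the other and give no verdict on either level.

For this pair the rule is off by 0.4 kcal/mol, a miss within the 0.9 kcal/mol that covers eight pairs in ten; and the 2-furyl member keeps the lower reaction energy from B3LYP/def2-SVP to B3LYP-D3(BJ)/def2-SVP.

How often such an estimate holds was counted on some computed cases of the class; for further cases it may hold less often.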